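In `c1csc(/[CH:6]=[CH:7]/[CH:8]=[CH2:9])c1.FC(F)[CH:2]=[O:4]>>FC(F)[C@H:2]1[CH2:9][CH:8]=[CH:7][C@H:6](c2cccs2)[O:4]1` I need C9-C2 to form and C6-O4 to form. No bond breaks outright as drawn. C2-O4 drops to a single bond. C8-C7 rises to a double bond. C9-C8 and C7-C6 each drop to a single bond.

Now the partners. The diene `[CH2:9]=[CH:8]/[CH:7]=[CH:6]/c1cccs1` carries a thiophene ring on C6. The aldehyde `[O:4]=[CH:2]C(F)F` carries the difluoromethyl group on C2. C6 and C9 are the two ends of the diene. C2 and O4 are the two ends of the carbonyl. Two ends can meet two ends in two ways, and I have just written one of them, the meta pairing. The other is the ortho pairing, `c1csc(/[CH:6]=[CH:7]/[CH:8]=[CH2:9])c1.FC(F)[CH:2]=[O:4]>>FC(F)[C@@H:2]1[C@H:6](c2cccs2)[CH:7]=[CH:8][CH2:9][O:4]1`, where C6-C2 forms and C9-O4 forms. The meta product `FC(F)[C@H]1CC=C[C@H](c2cccs2)O1` has a ring of six atoms, and so does the ortho product `FC(F)[C@H]1OCC=C[C@H]1c1cccs1`.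

Each pairing comes in two shapes, endo and exo. The endo meta product `FC(F)[C@@H:2]1[CH2:9][CH:8]=[CH:7][C@H:6](c2cccs2)[O:4]1` and the exo meta product differ at C2. That makes four paths: exo meta, endo ortho, endo meta, exo ortho.

I write down what is open. Does the meta or the ortho pairing have the lower barrier? Does endo against exo separate anything? What at the transition states goes with the barrier?

Before I judge any bond, I fix my terms: the charges are IAO charges and the bond orders are of Wiberg's kind, in the IAO basis, at B3LYP-D3(BJ)/def2-SVP. I take the paths one at a time, and for each I look at the two new bonds.

I start with exo meta. The reacting atoms form a ring of six at its transition state. The optimised structure has C9-C2 at 1.94 Å and C6-O4 at 2.25 Å at the transition state of the exo meta path. Which of the two new bonds has come further? C9-C2 is further along than C6-O4 at the transition state of the exo meta path. And where does this saddle point stand on the path? The transition state of the exo meta path is early.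

Now endo ortho, with the other pair of new bonds. I find C6-C2 at 2.12 Å and C9-O4 at 1.96 Å at the transition state of the endo ortho path. For this path, the transition state of the endo ortho path is central.

Then endo meta. Here the calculation has C9-C2 at 1.91 Å and C6-O4 at 2.28 Å at the transition state of the endo meta path. At the transition state of the endo meta path, C9-C2 is further along than C6-O4, and the transition state of the endo meta path is early.

Exo ortho remains. Its saddle point shows C6-C2 at 2.16 Å and C9-O4 at 1.95 Å at the transition state of the exo ortho path. At the transition state of the exo ortho path, C9-O4 and C6-C2 are about equally far along, and the transition state of the exo ortho path is central.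

The geometries are done, and I commit to the energies now. What follows is electronic energy at ωB97M-V/def2-TZVP on geometries from B3LYP-D3(BJ)/def2-SVP in the gas phase, with each barrier counted from the separated molecules, wherever nothing else is named. I put all four barriers in one line. In rising order of the barrier in electronic energy above the separated molecules at ωB97M-V/def2-TZVP//B3LYP-D3(BJ)/def2-SVP in the gas phase: the endo meta path, 16.7 kcal/mol, and the exo meta path, 16.7 kcal/mol, about the same; the endo ortho path, 22.6 kcal/mol, and the exo ortho path, 22.7 kcal/mol, about the same.

I look inside the meta pair. The barrier in electronic energy above the separated molecules at ωB97M-V/def2-TZVP//B3LYP-D3(BJ)/def2-SVP in the gas phase of the exo meta path and that of the endo meta path lie 0.0 kcal/mol apart, which counts as about the same. The endo meta path and the exo meta path lie too close to name a winner.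

Now I cross from meta to ortho. The barrier in electronic energy above the separated molecules at ωB97M-V/def2-TZVP//B3LYP-D3(BJ)/def2-SVP in the gas phase of the endo ortho path lies 5.9 kcal/mol above that of the endo meta path. The barrier in electronic energy above the separated molecules at ωB97M-V/def2-TZVP//B3LYP-D3(BJ)/def2-SVP in the gas phase of the exo ortho path lies 6.0 kcal/mol above that of the endo meta path. Over the whole series I note a range of 6.0 kcal/mol between the lowest and the highest value of the barrier in electronic energy above the separated molecules at ωB97M-V/def2-TZVP//B3LYP-D3(BJ)/def2-SVP in the gas phase in the series.

Do the products separate the paths? In rising order of the reaction energy in electronic energy between the separate, relaxed molecules of the two sides at ωB97M-V/def2-TZVP//B3LYP-D3(BJ)/def2-SVP in the gas phase: the exo meta path, -30.7 kcal/mol, and the endo ortho path, -30.6 kcal/mol, and the endo meta path, -30.5 kcal/mol, about the same; the exo ortho path, -28.9 kcal/mol.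

I turn to the transition states again. C2 and O4 take part in a new bond on all four paths, so their charges can stand side by side. I begin with the oxygen. In rising order of the charge on O4 at the transition state: the endo meta path, -0.49 e, and the exo meta path, -0.49 e, about the same; the endo ortho path, -0.42 e, and the exo ortho path, -0.41 e, about the same.

Does the barrier go along with the charge on O4 at the transition state?

Among the four paths, in every pair that differs in both, the lower barrier in electronic energy above the separated molecules at ωB97M-V/def2-TZVP//B3LYP-D3(BJ)/def2-SVP in the gas phase goes with the more negative charge on O4 at the transition state.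

Next comes the carbon of the same carbonyl, C2. The meta pair shows a charge of 0.13 e on C2 at the transition state of the exo meta path and a charge of 0.14 e on C2 at the transition state of the endo meta path. The ortho pair shows a charge of 0.11 e on C2 at the transition state of the endo ortho path and a charge of 0.10 e on C2 at the transition state of the exo ortho path.

Does the barrier go along with the charge on C2 at the transition state?

Among the four paths, in every pair that differs in both, the lower barrier in electronic energy above the separated molecules at ωB97M-V/def2-TZVP//B3LYP-D3(BJ)/def2-SVP in the gas phase goes with the more positive charge on C2 at the transition state; in one further pair the barrier differs though that charge does not.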